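`FC(F)(F)[C:5]#[N+:6][O-:3].CO/[CH:8]=[CH:1]\C`

A trifluoromethyl group sits on C5 of the nitrile oxide `FC(F)(F)[C:5]#[N+:6][O-:3]`, where C5 is triply bonded to N6 and N6 bears O3; as drawn, N6 carries a formal positive charge and O3 a formal negative charge. The alkene `CO/[CH:8]=[CH:1]\C` has a methoxy group on C8 and a methyl group on C1, each of these two carbons also bears one hydrogen, and the double bond is drawn with the two groups cis. The reaction as drawn is `FC(F)(F)[C:5]#[N+:6][O-:3].CO/[CH:8]=[CH:1]\C>>CO[C@@H:8]1[O:3][N:6]=[C:5](C(F)(F)F)[C@@H:1]1C`. As drawn, from left to right, this step is a 1,3-dipolar cycloaddition of a nitrile oxide to an alkene. The nitrile oxide brings three atoms to the reaction, the chain C5, N6 and O3, and the alkene brings two, C1 and C8. The ends of the chain meet the ends of the double bond: C5 pairs with C1, the carbon with the methyl group, and O3 pairs with C8, the carbon with the methoxy group. Two bonds form, C5-C1 and O3-C8. The triple bond C5-N6 drops to a double bond, and C1-C8 drops to a single bond. At the saddle point the five reacting atoms form a ring. The product has a five-membered ring of O3, N6, C5, C1 and C8, with no formal charge left on N6 or O3. In that ring C8 bears the methoxy group and C1 the methyl group, and both carbons are stereocentres as drawn. Electronic energies in the gas phase, barriers from the complex of the two partners; both levels on geometries from B3LYP-D3(BJ)/def2-SVP. From the separated molecules this step's barrier at M06-2X/def2-TZVP reads 9.4 kcal/mol; they first bind to a complex 3.8 kcal/mol below them, and from that complex the barriers here are counted. 13.2 kcal/mol at M06-2X/def2-TZVP, 12.4 kcal/mol at ωB97M-V/def2-TZVP: this step's barrier moves by -0.8 kcal/mol between the two. Among the 1,474 steps of its class computed alike the median move is -2.7 kcal/mol; between -3.3 kcal/mol and -1.8 kcal/mol lie eight of ten: this step lies over the upper end of that span. A next step of this class computed alike: its barrier at M06-2X/def2-TZVP plus the class's median, give or take 0.9 kcal/mol, is what to expect at ωB97M-V/def2-TZVP: it held in eight of ten or more of these steps. For this step the sum did not come within the allowance: 10.5 kcal/mol, 1.9 kcal/mol from its barrier at ωB97M-V/def2-TZVP; taken as it is, the barrier at M06-2X/def2-TZVP misses that at ωB97M-V/def2-TZVP by 0.8 kcal/mol; this step is itself among the 1,474 steps counted.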